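Let us begin with what the forecaster has on the board: the structures, the bonds that change, the level and the medium, and no number from the calculation. Here is the step: `Brc1ccc([C:7]2=[CH:8][C@H:5]([B:9]3OCCO3)[CH:3]=[CH:4]2)cc1>>Brc1ccc([C:7]2=[CH:4][C@@H:3]([B:9]3OCCO3)[CH:5]=[CH:8]2)cc1`. The step drawn here, read from left to right, is a [1,5]-sigmatropic shift of a boryl group around a cyclopentadiene ring. The two sides of this step are mirror images of one molecule, which a drawing without stereo marks does not show: the step is degenerate.

Let us walk round the ring as drawn. The five ring carbons are C7, C8, C5, C3 and C4. On the left of the arrow, C5 is the saturated carbon and bears B9, the boron of a five-membered ring that also holds two oxygens. C7 bears the bromoaryl group. The double bonds are drawn at C7-C8 and C3-C4. On the right of the arrow, C3 is the saturated carbon and bears B9, and the double bonds are drawn at C4-C7 and C5-C8. So B9-C5 breaks and B9-C3 forms. C5-C8 rises to a double bond, and so does C4-C7. C3-C4 drops to a single bond, and so does C7-C8.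

What can someone make of this with no numbers? The forecaster pictured the empty p orbital on boron overlapping the ring's pi system during the shift. The forecaster reasoned that the two oxygens would donate into that orbital and blunt the Lewis acidity of boron. The forecaster judged that the bromoaryl group on C7 would be too remote from the migrating bond to shift the barrier much. The forecaster inferred a definite free-energy barrier from these points. The forecaster reasoned that mirror-image ends should place the transition state exactly at the midpoint of the path. The forecaster expected boron to bridge C3 and C5 symmetrically there. The forecaster expected B9-C5 and B9-C3 to be equal at that point and each stretched beyond a normal boron-carbon single bond.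

Now we turn to the calculation, and we agree on terms: the level is B3LYP-D3(BJ)/def2-TZVP//B3LYP-D3(BJ)/def2-SVP in the gas phase, the energies are given in free energy (harmonic, 1 M) and a barrier is counted from the minimum at the reactant end of the path, unless something else is named. How high is the step? The calculation gives a barrier that comes to 16.0 kcal/mol above the minimum at the reactant end of the path, in free energy (harmonic, 1 M) at B3LYP-D3(BJ)/def2-TZVP//B3LYP-D3(BJ)/def2-SVP in the gas phase. The blind forecast of 20.0 kcal/mol for the barrier in free energy (harmonic, 1 M) above the minimum at the reactant end of the path at B3LYP-D3(BJ)/def2-TZVP//B3LYP-D3(BJ)/def2-SVP in the gas phase was 4.0 kcal/mol too high. Next comes a reaction energy that comes to 0.1 kcal/mol between the minima at the two ends of the path, in free energy (harmonic, 1 M) at B3LYP-D3(BJ)/def2-TZVP//B3LYP-D3(BJ)/def2-SVP in the gas phase. The path has a single stage.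

Let us look at the two bonds to boron, taking B9-C5 now. The optimised structures have a B9-C5 distance of 1.58 Å at the reactant end of the path and a B9-C5 distance of 1.76 Å at the transition state. The forecast of 2.00 Å for B9-C5 was 0.24 Å too long. The other bond belongs to the right of the arrow. There we find a B9-C3 distance of 1.58 Å at the product end of the path and a B9-C3 distance of 1.78 Å at the transition state. The forecast of 2.00 Å for B9-C3 was 0.22 Å too long.

We can also weigh the bonding at the saddle point, and for that we fix our terms again: by bond order is meant the Wiberg bond order in the IAO basis, by charge the IAO charge, at B3LYP-D3(BJ)/def2-SVP. The bonds to boron stand at a B9-C5 bond order of 0.52 at the transition state and a B9-C3 bond order of 0.50. Around the ring we find a C5-C8 bond order of 1.30 and a C7-C8 bond order of 1.40. The ring also carries a C4-C7 bond order of 1.39 and a C3-C4 bond order of 1.32.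

What about the charges, atom by atom? We set B9 with a charge of 0.50 e at the reactant end of the path beside B9 with a charge of 0.50 e at the transition state. We set C5 with a charge of -0.26 e at the reactant end of the path beside C5 with a charge of -0.20 e at the transition state. Then we set C3 with a charge of -0.13 e at the reactant end of the path beside C3 with a charge of -0.20 e at the transition state.

How far have the bonds to boron come? B9-C5 has covered 45% of the way to its product bond order, and B9-C3 has covered 53% of the way to its product bond order. The two forming and breaking bonds have made 49% of their change in bond order on average. As for the place of the saddle point along the path, the blind forecast that the transition state would be central holds: the saddle point is central.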